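A: The step as drawn is `FC(F)(F)[C:7](=[CH2:6])[CH-:5][N+:3]#[C:1]C1OCCO1>>FC(F)(F)[C:7]1=[CH:5][N:3]=[C:1](C2OCCO2)[CH2:6]1`. C7 carries the trifluoromethyl group and is double-bonded to the methylene end C6. C5 stands between C7 and N3, with the formal negative charge on C5 and the formal positive charge on N3. C1 is triple-bonded to N3 and carries the dioxolane ring.

B: Which bonds have to change to reach the right-hand side?

A: C1-C6 forms and joins the two ends of the chain. C7-C6 drops to a single bond, C5-C7 rises to a double bond, and C1-N3 drops to a double bond. The product is a five-membered ring with the trifluoromethyl group on C7 and the dioxolane ring on C1.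

B: How would you class that?

A: The step drawn here, read from left to right, is a 1,5-electrocyclisation of a C-vinyl nitrile ylide.

B: Where were the structures found?

A: The saddle point and the minima on both sides were optimised at B3LYP-D3(BJ)/def2-SVP, and each other level here is a single point on those structures.

B: How high is the barrier at the geometry's own level, and what is the reaction energy there? How far do both numbers differ at the other levels?

A: Here the level is B3LYP-D3(BJ)/def2-SVP in the gas phase, energies are told in electronic energy and a barrier is measured from the reactant at its lowest located minimum, save where something else is named. The calculation finds a barrier that comes to 14.5 kcal/mol above the reactant at its lowest located minimum, in electronic energy at B3LYP-D3(BJ)/def2-SVP in the gas phase. Beside it stands a reaction energy of -40.9 kcal/mol between the reactant and the product, each at its lowest located minimum, in electronic energy at B3LYP-D3(BJ)/def2-SVP in the gas phase.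

B: What happens to those two numbers with the dispersion term left off?

A: The step then has a barrier that comes to 15.8 kcal/mol above the reactant at its lowest located minimum, in electronic energy at B3LYP/def2-SVP//B3LYP-D3(BJ)/def2-SVP in the gas phase. It comes with a reaction energy of -40.5 kcal/mol between the reactant and the product, each at its lowest located minimum, in electronic energy at B3LYP/def2-SVP//B3LYP-D3(BJ)/def2-SVP in the gas phase. At B3LYP-D3(BJ)/def2-SVP, in electronic energy, the D3(BJ) dispersion term lowers the barrier, counted from the reactant at its lowest located minimum, by 1.3 kcal/mol.

B: Now the other basis set, with the functional unchanged. What comes out?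

A: Here the step has a barrier that comes to 13.1 kcal/mol above the reactant at its lowest located minimum, in electronic energy at B3LYP-D3(BJ)/def2-TZVP//B3LYP-D3(BJ)/def2-SVP in the gas phase. Beside that barrier stands a reaction energy of -41.0 kcal/mol between the reactant and the product, each at its lowest located minimum, in electronic energy at B3LYP-D3(BJ)/def2-TZVP//B3LYP-D3(BJ)/def2-SVP in the gas phase. As a shift, going from B3LYP-D3(BJ)/def2-SVP to B3LYP-D3(BJ)/def2-TZVP//B3LYP-D3(BJ)/def2-SVP, in electronic energy in the gas phase, lowers the barrier, counted from the reactant at its lowest located minimum, by 1.4 kcal/mol.

B: And another functional on that same basis set?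

A: The single point there yields a barrier that comes to 12.2 kcal/mol above the reactant at its lowest located minimum, in electronic energy at PBE0-D3(BJ)/def2-TZVP//B3LYP-D3(BJ)/def2-SVP in the gas phase. For the whole step it yields a reaction energy of -48.2 kcal/mol between the reactant and the product, each at its lowest located minimum, in electronic energy at PBE0-D3(BJ)/def2-TZVP//B3LYP-D3(BJ)/def2-SVP in the gas phase. As a shift, going from B3LYP-D3(BJ)/def2-SVP to PBE0-D3(BJ)/def2-TZVP//B3LYP-D3(BJ)/def2-SVP, in electronic energy in the gas phase, lowers the barrier, counted from the reactant at its lowest located minimum, by 2.3 kcal/mol.

B: Which level remains, and what does it give?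

A: One remains, and its single point has a barrier that comes to 12.7 kcal/mol above the reactant at its lowest located minimum, in electronic energy at ωB97X-D/def2-TZVP//B3LYP-D3(BJ)/def2-SVP in the gas phase. With it comes a reaction energy of -49.6 kcal/mol between the reactant and the product, each at its lowest located minimum, in electronic energy at ωB97X-D/def2-TZVP//B3LYP-D3(BJ)/def2-SVP in the gas phase. As a shift, going from B3LYP-D3(BJ)/def2-SVP to ωB97X-D/def2-TZVP//B3LYP-D3(BJ)/def2-SVP, in electronic energy in the gas phase, lowers the barrier, counted from the reactant at its lowest located minimum, by 1.8 kcal/mol.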